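On seeing `CO[C:2](=O)[C@:9]1(C)[CH:3]=[CH:1][C:4](OC)=[CH:5]1>>CO[C:2](=O)[C@H:3]1[C:9](C)=[CH:5][C:4](OC)=[CH:1]1`, the forecaster pictured a bridged saddle point. C2 would be bound in part to both C9 and C3. As drawn, from left to right, this step is a [1,5]-sigmatropic shift of an acyl group around a cyclopentadiene ring.

I stop there and read the drawing for myself. The ring has five carbons. Going round it, I name them C9, C3, C1, C4 and C5. On the left, C9 is quaternary: it bears the methyl group and the ester group, whose carbonyl carbon is C2. C3 and C1 share one double bond, and C4 and C5 share the other. C4 bears the methoxy group.

Now the right side. C2 sits on C3, and C3 carries one hydrogen. C9 keeps its methyl group and has lost the ester group. C4 keeps its methoxy group. So C2-C3 forms and C2-C9 breaks. C9-C5 rises to a double bond, and C1-C4 rises to a double bond. C3-C1 drops to a single bond, and C4-C5 drops to a single bond. That is my map of the step. I commit to it and go back to the forecaster's line of thought.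

The forecaster reasoned that an ester was a good migrating group for this shift. It thought the carbonyl carbon was electrophilic. It pictured the diene terminus attacking that carbon while the old bond loosened. The forecaster argued that this should make the move easier than a methyl shift. It still expected the old bond to be largely broken at the saddle. The forecaster inferred a barrier from that balance.

The geometry came next in its reasoning. The forecaster expected the two partial bonds to have similar lengths. It assumed that the step would release energy. It reasoned that this would shift the saddle toward the reactant side. It thought C2-C3 should be a little longer than C2-C9. The forecaster concluded that the transition state would be early.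

I have the expectations in hand. Now I open the calculation. Unless the sentence names something else, read every energy as electronic energy at PBE0-D3(BJ)/def2-TZVP on geometries from B3LYP-D3(BJ)/def2-SVP in the gas phase and every barrier as measured from the reactant at its lowest located minimum.

What does the path look like? The path has a single stage. I take the two ends of it next. That path carries a reaction energy of -4.6 kcal/mol between the reactant and the product, each at its lowest located minimum, in electronic energy at PBE0-D3(BJ)/def2-TZVP//B3LYP-D3(BJ)/def2-SVP in the gas phase.

Then the medium, which I check for each of two solvents. The barrier, counted from the reactant at its lowest located minimum, moves by 0.9 kcal/mol on the way from the gas phase into the SMD (solvation model based on density) continuum model of acetonitrile, at B3LYP-D3(BJ)/def2-SVP, in electronic energy: the two values count as about the same. I note that and take the second solvent. The barrier, counted from the reactant at its lowest located minimum, moves by 0.5 kcal/mol on the way from the gas phase into the SMD (solvation model based on density) continuum model of toluene, at B3LYP-D3(BJ)/def2-SVP, in electronic energy: the two values count as about the same.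

Now I go to the height of the saddle point and compare the functionals. The barrier in electronic energy above the reactant at its lowest located minimum in the gas phase, always with the saddle point and the minima on both sides as optimised at B3LYP-D3(BJ)/def2-SVP, comes to 29.7 kcal/mol at B3LYP-D3(BJ)/def2-SVP, 31.3 kcal/mol at M06-2X/6-311+G(d,p), 30.5 kcal/mol at M06-2X/6-31G(d), 32.4 kcal/mol at ωB97X-D/6-311+G(d,p) and 28.9 kcal/mol at PBE0-D3(BJ)/def2-TZVP. The blind forecast of 26.0 kcal/mol for the barrier in electronic energy above the reactant at its lowest located minimum at PBE0-D3(BJ)/def2-TZVP//B3LYP-D3(BJ)/def2-SVP in the gas phase was 2.9 kcal/mol too low.

I move from energy to geometry. I take the forming bond alone. The computed path has C2-C3 measuring 1.52 Å at the product end of the path and C2-C3 measuring 1.92 Å at the transition state. The forecast of 2.20 Å for C2-C3 was 0.28 Å too long.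

The breaking bond gets the same treatment. The optimised structure has C2-C9 measuring 1.53 Å at the reactant end of the path and C2-C9 measuring 1.90 Å at the transition state. The forecast of 2.10 Å for C2-C9 was 0.20 Å too long. I set the two side by side at the saddle point. C2-C3 at the transition state, 1.92 Å, and C2-C9, 1.90 Å, are about the same.

Lengths alone leave me one question, so I turn to bonding. Bond orders are Wiberg bond orders in the IAO basis and charges are IAO charges, at B3LYP-D3(BJ)/def2-SVP. The saddle point has a bond order of 0.41 for C2-C3 at the transition state and a bond order of 0.43 for C2-C9. In the ring, the calculation has a bond order of 1.32 for C9-C5 and a bond order of 1.33 for C1-C4. The other two ring bonds come with a bond order of 1.38 for C3-C1 and a bond order of 1.38 for C4-C5.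

How far along is the step at this point? I start with the forming bond: C2-C3 stands at 43% of its change in bond order. For the breaking bond, C2-C9 stands at 54% of its change in bond order. I take the mean of the two: the two forming and breaking bonds have made 48% of their change in bond order on average. The blind forecast that the transition state would be early does not hold: the transition state is central.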